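`CO[C:5](=[CH2:7])[O:6][CH2:8][C:3]#[C:9]c1cccc(F)c1>>CO[C:5]([CH2:7][C:9](c1cccc(F)c1)=[C:3]=[CH2:8])=[O:6]`

`CO[C:5](=[CH2:7])[O:6][CH2:8][C:3]#[C:9]C1CCCC1>>CO[C:5]([CH2:7][C:9](C1CCCC1)=[C:3]=[CH2:8])=[O:6]`

Each of the two reactions drawn here, read from left to right, is a propargyl Claisen-type [3,3]-sigmatropic rearrangement to an allene.

The 3-fluorophenyl member and the cyclopentyl member share one reacting framework. In each reactant, C5 carries a methoxy group, the oxygen O6 and a double bond to the terminal methylene carbon C7. O6 is joined to the methylene carbon C8, and C8 is bonded to C3, one end of the carbon-carbon triple bond C3-C9. The atoms C7, C5, O6, C8, C3 and C9 thus form an open chain with C7 and C9 at its ends. In both reactions, C7-C9 forms between these ends and O6-C8 breaks, and the reacting atoms form a ring of six atoms at the transition state. In the same step, C5-O6 rises to a double bond, C7-C5 drops to a single bond, C8-C3 rises to a double bond, and C3-C9 passes from a triple to a double bond. The one group that is changed stands directly on C9, an atom that gains a bond. In the 3-fluorophenyl member, C9 bears a benzene ring, with the fluorine meta to the ring carbon bonded to C9. In the cyclopentyl member, C9 bears a saturated carbocycle through one of its ring carbons. This ring has five members. Each product is a methyl ester in which the carbonyl carbon C5 is linked through the methylene C7 to C9. C9 is now one end of the allene C9, C3, C8, and it still bears the varied group, while C8 is the terminal methylene.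

No structure is optimised anew for the other kind of energy: geometries and harmonic frequencies are those of B3LYP-D3(BJ)/def2-SVP; at 1.0 kcal/mol or less a gap counts as too close to call; the numbers compared are barriers at B3LYP-D3(BJ)/def2-SVP in the gas phase; either member's barrier starts from the reactant at its lowest located minimum; for the free energies every molecule counts as an ideal gas at 1 atm and 298.15 K.

The barriers in electronic energy are 22.5 kcal/mol for the 3-fluorophenyl member and 22.0 kcal/mol for the cyclopentyl member: 0.5 kcal/mol apart, and so too close to call.

In free energy one finds a barrier of 21.9 kcal/mol for the 3-fluorophenyl member and of 20.8 kcal/mol for the cyclopentyl member: the cyclopentyl member has the lower barrier, by 1.1 kcal/mol.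

Between electronic energy and free energy the two barriers move by -0.6 kcal/mol (the 3-fluorophenyl member) and -1.2 kcal/mol (the cyclopentyl member): the gap (the cyclopentyl member's barrier less the 3-fluorophenyl member's) goes from -0.5 kcal/mol to -1.1 kcal/mol and so moves by 0.6 kcal/mol.

For the 100 pairs counted in this class, which 73 reactions make up, 0.9 kcal/mol is the median size of a barrier's move and 0.6 kcal/mol that of a gap's; eight of ten gaps move by 0.9 kcal/mol or less; of the 77 pairs with a called gap in electronic energy the order is the same in free energy for 69, the other way round for none and too close to call for 8; the class's count takes in this pair too.

When a further pair of the class is taken up, the estimate of the gap in free energy is the gap in electronic energy, to within 0.9 kcal/mol in eight cases of ten; against a gap's 0.6 kcal/mol, a barrier's own median move is 0.9 kcal/mol: more, but not twice as much; these numbers are on the change of the kind of energy alone, not on how true the harmonic treatment is.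

For this pair the gap's move is 0.6 kcal/mol: within the 0.9 kcal/mol that covers eight cases of ten; too close to call in electronic energy, the pair's order is called in free energy: the cyclopentyl member has the lower barrier.

How often such an estimate holds was counted on some computed cases of the class; for further cases it may hold less often.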